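`C[C:1](C)=[O+:8][O-:2].C1CC(CC[SH:5])C1`

Two bonds have to be made, C1-S5 and O2-H5, and one has to be broken, S5-H5, in the reaction `C[C:1](C)=[O+:8][O-:2].C1CC(CC[SH:5])C1>>C[C:1](C)([O:8][OH:2])[S:5]CCC1CCC1`.

As drawn, from left to right, this step is an addition of the S-H bond of a single thiol molecule across a carbonyl oxide, computed in the gas phase.

What stands on the left side? The carbonyl oxide `C[C:1](C)=[O+:8][O-:2]` has C1 bearing two methyl groups and joined by a double bond to O8. O8 carries a formal positive charge and is singly bonded to O2, which carries a formal negative charge. The thiol `[SH:5]CCC1CCC1` has S5 bonded to H5 and to a methylene carbon. A second methylene group comes next along that chain. The chain ends on a four-membered carbon ring.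

What stands on the right side? There is one molecule, `C[C:1](C)([O:8][OH:2])[S:5]CCC1CCC1`. Its C1 has four single bonds, to the two methyl carbons, to O8 and to S5. O2 bears the former H5 at the end of a hydroperoxide group, attached to C1 through O8. S5 is a sulfide sulfur between C1 and the methylene chain.

What becomes of the atoms between the two sides? H5 passes from S5 to O2. C1-O8 drops to a single bond. The formal charges on O8 and O2 are gone on the product side.

The comparison is of electronic energies in the gas phase; a reaction energy is the difference between the separate, relaxed molecules of the two sides; the two levels differ in how the energy is computed, not in the structures: the geometries are those of B3LYP-D3(BJ)/def2-SVP. The reaction energy of this step is -44.1 kcal/mol at M06-2X/def2-TZVP, -43.1 kcal/mol at ωB97M-V/def2-TZVP: a shift of +1.0 kcal/mol. Within the class, over 92 counted steps, the median shift is +0.9 kcal/mol and eight of ten fall between +0.7 kcal/mol and +1.2 kcal/mol; this step, one of those counted, lies inside that span. For a further step in this class, the class's rule gives that step's reaction energy at ωB97M-V/def2-TZVP as the one at M06-2X/def2-TZVP plus 0.9 kcal/mol, allowing 0.3 kcal/mol, as far as that span reaches from the median; the margin is on the shift between the two levels alone, not on how accurate either level is. For this step the rule yields -44.1 kcal/mol plus 0.9 kcal/mol, that is -43.2 kcal/mol; the value computed at ωB97M-V/def2-TZVP is -43.1 kcal/mol, a gap of 0.1 kcal/mol, inside the margin; if the 0.9 kcal/mol is left out, the gap comes to 1.0 kcal/mol.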